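A: Here is the reactant: `C[N+:2]([B-:4](F)(F)[CH2:8][CH:7]=[CH2:3])=[C:9](C)C`. B4 carries two fluorines and the methylene carbon C8 of an allyl group, and it is bonded to N2. N2 carries a methyl group and is double-bonded to C9, which bears two methyl groups. As drawn, N2 has the plus charge and B4 the minus charge.

B: And the other end of the allyl group?

A: C8 is joined to C7, and C7 is double-bonded to the methylene end C3. Read along the chain: C3, C7, C8, B4, N2, C9. C3 and C9 stand at its two ends.

B: What does the step do to that chain?

A: The drawn reaction is `C[N+:2]([B-:4](F)(F)[CH2:8][CH:7]=[CH2:3])=[C:9](C)C>>C[N:2]([B:4](F)F)[C:9](C)(C)[CH2:3][CH:7]=[CH2:8]`. C3-C9 forms and C8-B4 breaks. C3-C7 drops to a single bond, C7-C8 rises to a double bond and N2-C9 drops to a single bond. In the product, C9 bears its two methyl groups, N2 and the allyl group, and B4 keeps N2 and its two fluorines.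

B: Where is the fork, if every path has these same bonds?

A: It lies in the shape of the transition state, where the reacting atoms form a ring of six atoms. On one path they lie roughly as in the chair form of cyclohexane, on the other roughly as in its boat form. The paths are named accordingly: the allyl shift over the boat and the allyl shift over the chair. They share the reactant and the product.

B: Then there are three questions for each path. How long are C3-C9 and C8-B4 at the saddle point? What share of its change in bond order has each made? How high is the barrier over the shared reactant?

A: Bond orders are Wiberg bond orders in the IAO basis, at B3LYP-D3(BJ)/def2-SVP. Take the boat. The optimised structure has 2.14 Å for C3-C9 and 1.96 Å for C8-B4 at the transition state of the allyl shift over the boat path.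

B: And the bond orders there?

A: C3-C9 stands at 44% of its change in bond order, and C8-B4 stands at 45% of its change in bond order. In the calculation, C8-B4 and C3-C9 are about equally far along at the transition state of the allyl shift over the boat path.

B: Now the chair.

A: Its saddle point shows 2.06 Å for C3-C9 and 1.86 Å for C8-B4 at the transition state of the allyl shift over the chair path. C3-C9 stands at 48% of its change in bond order, and C8-B4 stands at 38% of its change in bond order.

B: Where do these saddle points stand between reactant and product?

A: The transition state is central in both paths.

B: Then the heights, please.

A: What follows is electronic energy at ωB97M-V/def2-TZVP on geometries from B3LYP-D3(BJ)/def2-SVP in the gas phase, with each barrier counted from the reactant at its lowest located minimum, wherever nothing else is named. From the allyl shift over the chair path to the allyl shift over the boat path the barrier in electronic energy above the reactant at its lowest located minimum at ωB97M-V/def2-TZVP//B3LYP-D3(BJ)/def2-SVP in the gas phase goes up by 8.0 kcal/mol, from 14.8 kcal/mol to 22.8 kcal/mol. On these barriers, the allyl shift over the chair path is favoured over the allyl shift over the boat path, of the paths computed.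

B: What do the two reaction energies look like, and what does the geometry level give for the barriers?

A: For the reaction energies, the reaction energy in electronic energy between the reactant and the product, each at its lowest located minimum at ωB97M-V/def2-TZVP//B3LYP-D3(BJ)/def2-SVP in the gas phase on the allyl shift over the chair path, -14.8 kcal/mol, and that on the allyl shift over the boat path, -14.6 kcal/mol, are about the same. For the barriers at the geometry level, the barrier in electronic energy above the reactant at its lowest located minimum at B3LYP-D3(BJ)/def2-SVP in the gas phase on the allyl shift over the chair path, 11.4 kcal/mol, is lower than that on the allyl shift over the boat path, 18.4 kcal/mol.

B: Set the two saddle points side by side. What about C8-B4, the bond that breaks?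

A: C8-B4 at the transition state of the allyl shift over the boat path, 1.96 Å, is longer than that bond at the transition state of the allyl shift over the chair path, 1.86 Å. As for its bond order, the share of its change in bond order that C8-B4 has made at the transition state of the allyl shift over the chair path, 38%, is smaller than that at the transition state of the allyl shift over the boat path, 45%.

B: And C3-C9, the bond that forms?

A: The share of its change in bond order that C3-C9 has made at the transition state of the allyl shift over the chair path, 48%, and that at the transition state of the allyl shift over the boat path, 44%, are about the same. In length, C3-C9 at the transition state of the allyl shift over the boat path, 2.14 Å, is longer than that bond at the transition state of the allyl shift over the chair path, 2.06 Å.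

B: Does the barrier go with the C3-C9 distance at the transition state?

A: In this pair the lower barrier in electronic energy above the reactant at its lowest located minimum at ωB97M-V/def2-TZVP//B3LYP-D3(BJ)/def2-SVP in the gas phase goes with the shorter C3-C9 distance at the transition state.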